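`[CH2:2]=[O+:7][O-:4].c1csc([CH:3]=[CH2:5])c1`

The question is what exchanging the 2-thienyl group on C3 for a 3-cyanophenyl group does to the barrier and the transition state of a carbonyl oxide adding across a vinyl group.

As drawn, the 2-thienyl member is `[CH2:2]=[O+:7][O-:4].c1csc([CH:3]=[CH2:5])c1>>c1csc([C@H:3]2[CH2:2][O:7][O:4][CH2:5]2)c1`, and the 3-cyanophenyl member has `[CH2:5]=[CH:3]c1cccc(C#N)c1` as its alkene and gives `N#Cc1cccc([CH:3]2[CH2:2][O:7][O:4][CH2:5]2)c1`. C3 carries the varied group, and C5 is a methylene end with no group on it. C2 and O4 are the two ends of `[CH2:2]=[O+:7][O-:4]`, with O7 between them. C2-C3 forms and O4-C5 forms, so the varied group stands directly on an atom that gains a bond. C2-O7 drops to a single bond, and C3-C5 drops to a single bond. The product ring has five members and holds two linked oxygens. The 2-thienyl ring is attached through its carbon next to sulfur. In the 3-cyanophenyl group, the cyano group stands meta to the ring carbon that bears the vinyl group.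

What should the exchange do? The forecaster reasoned that the barrier would depend mainly on how well the group on C3 stabilizes the charge and radical character building up there. The forecaster expected the 2-thienyl ring to spread that character through its pi system and its polarizable sulfur. It reasoned that a meta cyano group could act only inductively and would pull electron density out of the alkene. It also thought that a bare phenyl ring would be a weaker donor than the 2-thienyl ring. The forecaster expected the 2-thienyl member to have the lower barrier, and it guessed a definite gap between the two.

Now the barriers. Energies are given in electronic energy at ωB97M-V/def2-TZVP//B3LYP-D3(BJ)/def2-SVP in the gas phase, unless something else is named, and a barrier is counted from the separated molecules. The blind forecast that the 2-thienyl member would have the lower barrier does not hold: the barrier in electronic energy above the separated molecules at ωB97M-V/def2-TZVP//B3LYP-D3(BJ)/def2-SVP in the gas phase for the 3-cyanophenyl member, -4.4 kcal/mol, is lower than that for the 2-thienyl member, -2.5 kcal/mol. Turning to the size of the gap, the blind forecast of 1.5 kcal/mol for the gap by which the 2-thienyl member would lie below the other, both barriers taken in electronic energy above the separated molecules at ωB97M-V/def2-TZVP//B3LYP-D3(BJ)/def2-SVP in the gas phase, came out 3.4 kcal/mol too large. From one member to the other, the barrier in electronic energy above the separated molecules at ωB97M-V/def2-TZVP//B3LYP-D3(BJ)/def2-SVP in the gas phase of the 3-cyanophenyl member lies 1.9 kcal/mol below that of the 2-thienyl member.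

Each transition state can now be read bond by bond. C2-C3 is the bond on the carbon that bears the varied group, and O4-C5 is its partner at the other end of the alkene. How far has each come? The charges are IAO charges and the bond orders are of Wiberg's kind, in the IAO basis, at B3LYP-D3(BJ)/def2-SVP. In the calculation, O4-C5 and C2-C3 are about equally far along at the transition state of the 2-thienyl member, and O4-C5 and C2-C3 are about equally far along at the transition state of the 3-cyanophenyl member. Set side by side, the two members are about the same in the share of its change in bond order that C2-C3 has made, the share of its change in bond order that O4-C5 has made, the charge on C2, the charge on O4, the charge on C3 and the charge on C5, all at the transition state. The transition state is early in both members.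

And where does the step end? For the closed ring, the reaction energy in electronic energy between the separate, relaxed molecules of the two sides at ωB97M-V/def2-TZVP//B3LYP-D3(BJ)/def2-SVP in the gas phase for the 3-cyanophenyl member, -68.8 kcal/mol, is lower than that for the 2-thienyl member, -67.7 kcal/mol. A last comparison stands at the geometry's own level: the barrier in electronic energy above the separated molecules at B3LYP-D3(BJ)/def2-SVP in the gas phase for the 2-thienyl member, -5.5 kcal/mol, is higher than that for the 3-cyanophenyl member, -7.4 kcal/mol.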